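A: Start from the drawing, `O=C(c1ccccc1)[CH2:1][CH2:7][O:3][CH:4]=[O:6]`. C1 sits next to the benzoyl ketone and carries H1. C7 is a methylene joined to the formate through O3, and O6 is the formyl oxygen.
B: Which bonds must change?
A: H1-O6 forms, H1-C1 breaks and C7-O3 breaks. That gives `O=CO` and `[CH2:7]=[CH:1]C(=O)c1ccccc1`. The reacting atoms form a ring of six atoms at the saddle point, with the ketone carbonyl s-cis to the forming C1-C7 double bond.
B: What would one expect for the height?
A: The forecaster reasoned that two strong bonds have to be given up against a new bond to oxygen and a new pi bond. It thought that the ketone beside C1 should ease the departure of H1 as a proton. The forecaster argued that the emerging alkene should profit from conjugation with the ketone and the phenyl ring. It reasoned that the open formyl group should reach the ring readily, but that its oxygen should be a weaker proton acceptor than that of an acetate. The barrier was expected somewhat under that of simple esters.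
B: And the reaction energy?
A: The forecaster thought that one molecule becoming two should cost energy, and that the conjugated enone should pay back part.
B: Name the convention.
A: Here barriers are counted from the reactant at its lowest located minimum; unless something else is named they are given in electronic energy, in the gas phase, at ωB97M-V/def2-TZVP//B3LYP-D3(BJ)/def2-SVP. The saddle point has a barrier in electronic energy above the reactant at its lowest located minimum at ωB97M-V/def2-TZVP//B3LYP-D3(BJ)/def2-SVP in the gas phase that comes to 44.4 kcal/mol.
B: The height, then.
A: The blind forecast of 42.0 kcal/mol for the barrier in electronic energy above the reactant at its lowest located minimum at ωB97M-V/def2-TZVP//B3LYP-D3(BJ)/def2-SVP in the gas phase was 2.4 kcal/mol too low. Across the two sides the calculation finds an 18.6 kcal/mol reaction energy in electronic energy between the separate, relaxed molecules of the two sides at ωB97M-V/def2-TZVP//B3LYP-D3(BJ)/def2-SVP in the gas phase.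
B: On that balance?
A: For products against reactant, the blind forecast of 12.0 kcal/mol for the reaction energy in electronic energy between the separate, relaxed molecules of the two sides at ωB97M-V/def2-TZVP//B3LYP-D3(BJ)/def2-SVP in the gas phase was 6.6 kcal/mol too low.
B: Now change the kind of energy.
A: As a start, going from electronic energy to electronic energy with zero-point energy at B3LYP-D3(BJ)/def2-SVP in the gas phase lowers the barrier, counted from the reactant at its lowest located minimum, by 3.9 kcal/mol. Next, going from electronic energy to enthalpy at B3LYP-D3(BJ)/def2-SVP in the gas phase lowers the barrier, counted from the reactant at its lowest located minimum, by 4.1 kcal/mol. Then going from electronic energy to free energy (harmonic, 1 atm) at B3LYP-D3(BJ)/def2-SVP in the gas phase lowers the barrier, counted from the reactant at its lowest located minimum, by 3.7 kcal/mol.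
B: What does the Grimme treatment do?
A: Each vibration's entropy is placed between that of a harmonic oscillator and that of a free rotor, nearer the rotor the softer the vibration, while zero-point energy and enthalpy stay harmonic.
B: With it?
A: The result is a barrier in free energy (low modes after Grimme, 1 M) above the reactant at its lowest located minimum at ωB97M-V/def2-TZVP//B3LYP-D3(BJ)/def2-SVP in the gas phase that comes to 40.8 kcal/mol.
B: Other levels?
A: Side by side, on the geometries optimised at B3LYP-D3(BJ)/def2-SVP, the saddle point's and those of the minima on both sides, the barrier in electronic energy above the reactant at its lowest located minimum in the gas phase comes to 40.5 kcal/mol at B3LYP-D3(BJ)/def2-SVP, 44.7 kcal/mol at B3LYP/6-31G(d), 49.1 kcal/mol at M06-2X/6-31G(d), 44.4 kcal/mol at ωB97X-D/def2-SVP and 44.4 kcal/mol at ωB97M-V/def2-TZVP.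
B: Solvent?
A: For acetonitrile, going from the gas phase to the SMD (solvation model based on density) continuum model of acetonitrile at B3LYP-D3(BJ)/def2-SVP, in electronic energy, moves the barrier, counted from the reactant at its lowest located minimum, by 0.0 kcal/mol, which counts as about the same. For toluene, going from the gas phase to the SMD (solvation model based on density) continuum model of toluene at B3LYP-D3(BJ)/def2-SVP, in electronic energy, moves the barrier, counted from the reactant at its lowest located minimum, by 0.3 kcal/mol, which counts as about the same.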